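Start with nothing but the drawing: `c1ccc([N-:3][N+:7]#[CH:2])cc1.c1csc([C:8]#[CH:6])c1>>c1ccc(-[n:3]2[n:7][cH:2][cH:6][c:8]2-c2cccs2)cc1`. On the left, N3 carries the phenyl ring and a formal negative charge, and its neighbour N7 carries a formal positive charge. N7 is joined by a triple bond to C2, and C2 bears one hydrogen. On the alkyne, C8 carries the thiophene ring, attached through the ring carbon next to sulfur, and a triple bond joins C8 to C6, which bears the terminal hydrogen. So the phenyl-bearing nitrogen and the thienyl-bearing carbon are atoms that must meet, and the two carbons that bear hydrogen must meet as well. Two bonds form: C2-C6 and N3-C8. C2-N7 and C6-C8 are drawn triple on the left and stand in the new ring on the right. Drawn on the right, the product holds a new ring of five atoms, with the phenyl and thiophene rings on neighbouring ring atoms. The step drawn here, read from left to right, is a 1,3-dipolar cycloaddition of a nitrile imine to an alkyne.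

A sceptic asks for the terms of any number in advance: here the level is B3LYP-D3(BJ)/def2-SVP in the gas phase, energies are told in electronic energy and a barrier is measured from the complex of the two partners, save where something else is named. The same care goes to the bonds: the bond orders are of Wiberg's kind, in the IAO basis.

Where on the path does the transition state lie? The transition state lies at 13% of the stretch of the path in which the bonds change. How high does that point stand? The calculation finds a barrier of 9.0 kcal/mol in electronic energy above the complex of the two partners at B3LYP-D3(BJ)/def2-SVP in the gas phase. Beside it stands a barrier of 12.2 kcal/mol in electronic energy above the complex of the two partners at ωB97M-V/def2-TZVP//B3LYP-D3(BJ)/def2-SVP in the gas phase. Early or late, and judged by what? Early or late is judged here by the bond orders: on average the two forming bonds have come 13% of their way at the transition state (early under 40%, late over 60%), which makes it early; the place on the way, in per cent of the stretch, is a second measure.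

Now to the atoms themselves. How far apart do C2 and C6 stand further along, and N3 and C8? At 25% of the stretch of the path in which the bonds change, the electronic energy at B3LYP-D3(BJ)/def2-SVP in the gas phase is 5.1 kcal/mol above the complex of the two partners, with C2-C6 at 2.04 Å (bond order 0.50), N3-C8 at 2.64 Å (0.19).

Do C2-C6 and N3-C8 change together, or one after the other? Along the path N3-C8 lags behind C2-C6. And where in the stretch does each reach its midpoint? C2-C6 has made half of its change by 32% of the stretch of the path in which the bonds change. N3-C8 has made half of its change by 68% of that stretch. Along the path the bonds change in one stage.

Keep to the same two pairs of atoms, C2 with C6 and N3 with C8. What remains of their distances near the close of the stretch? At 97% of the stretch of the path in which the bonds change, the electronic energy at B3LYP-D3(BJ)/def2-SVP in the gas phase is 81.1 kcal/mol below the complex of the two partners, with C2-C6 at 1.43 Å (bond order 1.27), N3-C8 at 1.47 Å (1.11). The point at 97% of that stretch is not the path's end: its energy stands 17.4 kcal/mol above the minimum at the product end of the path. The calculation gives a reaction energy of -98.5 kcal/mol in electronic energy between the minima at the two ends of the path at B3LYP-D3(BJ)/def2-SVP in the gas phase.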